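Which bonds have to be made and broken in `CC[S@:7](=O)[O:2][CH2:1][C:8]#[C:4]c1ccc(OC)cc1>>CC[S@:7](=O)(=[O:2])[C:4](c1ccc(OC)cc1)=[C:8]=[CH2:1]`?

C4-S7 has to be made and C1-O2 has to be broken. As drawn, from left to right, this step is a [2,3] rearrangement of a propargyl sulfinate to an allenyl sulfone.

Take the left side atom by atom. S7 carries an ethyl group, an oxo oxygen and O2, and its configuration is drawn as a defined one. O2 links S7 to C1, a methylene carbon with two hydrogens. C1 is joined to C8, and C8 is triply bonded to C4. C4 carries a phenyl ring with a methoxy group in the para position.

Now the right side. In the allenyl sulfone, S7 is bound to the ethyl group, to two oxo oxygens, one of which is O2, and to C4. C4 carries the para-methoxyphenyl ring and stands at one end of the allene unit of C4, C8 and C1. C1, at the other end, is a terminal methylene carbon.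

Now compare the two drawings bond by bond. S7 and C4 are the two ends of a chain of five atoms, S7, O2, C1, C8 and C4, and C4-S7 is the new bond that joins those ends. C1-O2, inside that chain, is lost, and O2 keeps sulfur as its one partner. O2-S7 rises to a double bond. C8-C1 rises to a double bond. C4-C8, triple on the left, drops to a double bond. S7 is a stereocentre in the sulfinate; in the sulfone, with its two oxo oxygens, it is none. Both molecules are drawn neutral, with no formal charges.

All energies are electronic energies in the gas phase; the geometries come from B3LYP-D3(BJ)/def2-SVP and stay the same at both levels; by reaction energy is meant the difference between the reactant and the product, each at its lowest located minimum. From M06-2X/def2-TZVP to ωB97M-V/def2-TZVP this step's reaction energy goes from -7.5 kcal/mol to -11.2 kcal/mol; the shift is -3.7 kcal/mol. Over 78 counted steps of this class, the same change of level shifts the reaction energy by -3.1 kcal/mol in the median, by -3.6 kcal/mol to -2.5 kcal/mol in eight of ten; among those counted, this step lies under that span. On a further step of the class, the reaction energy at ωB97M-V/def2-TZVP is estimated as the one at M06-2X/def2-TZVP less 3.1 kcal/mol, with a margin of 0.6 kcal/mol, as far as that span reaches from the median; the margin tells how well the one level can stand in for the other in this class, not how accurate either is. Worked on this step, -7.5 kcal/mol less 3.1 kcal/mol makes -10.6 kcal/mol, against -11.2 kcal/mol at ωB97M-V/def2-TZVP, a gap of 0.6 kcal/mol, inside the margin; a step beyond the span's end nearer the median can still lie inside the margin, which is the span's longer side.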